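A: Start with the reactant as drawn, `C[C:4](=O)[NH:3]/[C:7](N)=[CH:9]/C`. N3 carries one hydrogen and sits between two carbons. On one side is C4, the carbonyl carbon of an acetyl group, with its oxygen and a methyl group. On the other side is C7, which also bears a free amino group and is doubly bonded to C9. C9 has one hydrogen and a methyl group.

B: And the product?

A: The product is `[H]/[N:3]=[C:7](\N)[CH:9](C)[C:4](C)=O`. The acetyl group now stands on C9. The bond C4-C9 forms and the bond N3-C4 breaks. N3-C7 rises to a double bond, and C7-C9 drops to a single bond. No second molecule takes part, and the reacting atoms C4, N3, C7 and C9 make a ring of four atoms at the transition state.

B: What would one expect from the structures alone?

A: The forecaster reasoned that C9 should be a strong nucleophile, since C7 carries two nitrogen atoms, and that it should attack the carbonyl carbon C4. The forecaster thought N3 would be a poor leaving group until C4 had become tetrahedral. It therefore expected the carbon-carbon bond to change ahead of the nitrogen-carbon bond. The forecaster pictured one transition state but a path that would run in two stages, addition and then expulsion.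

B: And the position and the height of the saddle point?

A: The forecaster judged that the transition state should be central. It reasoned that the small ring, the lost amide conjugation and the poor leaving group should push the barrier up, while it expected the nucleophilic carbon and the pull toward the product to keep that barrier from being extreme.

B: Then follow the path. State the conventions.

A: For the energies, the level is B3LYP-D3(BJ)/def2-SVP in the gas phase and the energies are given in electronic energy, unless something else is named; a barrier is counted from the minimum at the reactant end of the path. For the bonds, by bond order is meant the Wiberg bond order in the IAO basis, by charge the IAO charge.

B: Where do C4 and C9 stand at the start of the stretch?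

A: There the acetyl group is still attached to nitrogen: 1% into the stretch of the path in which the bonds change, the electronic energy at B3LYP-D3(BJ)/def2-SVP in the gas phase stands at 21.2 kcal/mol above the minimum at the reactant end of the path; C4-C9 is 2.66 Å long (bond order 0.02), N3-C4 is 1.42 Å long (1.05).

B: Next I want the top of the path. Where does it come?

A: On its place along the path, the transition state comes at 57% of the stretch of the path in which the bonds change. The climb comes out as a barrier of 47.4 kcal/mol in electronic energy above the minimum at the reactant end of the path at B3LYP-D3(BJ)/def2-SVP in the gas phase. Single points on the same geometries yield a barrier of 48.1 kcal/mol in electronic energy above the minimum at the reactant end of the path at ωB97M-V/def2-TZVP//B3LYP-D3(BJ)/def2-SVP in the gas phase.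

B: How does the height compare with what was foreseen?

A: The blind forecast of 37.0 kcal/mol for the barrier in electronic energy above the minimum at the reactant end of the path at B3LYP-D3(BJ)/def2-SVP in the gas phase lies 10.4 kcal/mol under the calculated value. Regarding the position, the blind forecast that the transition state would be central holds: judged by how far the bond changes have come, the transition state is central.

B: Now look beyond the top, where the acetyl carbon sits between its old and its new partner.

A: At that place, 74% into the stretch of the path in which the bonds change, the electronic energy at B3LYP-D3(BJ)/def2-SVP in the gas phase stands at 37.6 kcal/mol above the minimum at the reactant end of the path; C4-C9 is 1.77 Å long (bond order 0.76), N3-C4 is 1.82 Å long (0.42).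

B: Which of the two bonds reaches its midpoint where?

A: The calculation finds that C4-C9 is half changed at 60% of the stretch of the path in which the bonds change, and that N3-C4 is half changed at 65% of that stretch.

B: Does that fix a sequence?

A: Turning to the sequence: the blind forecast that C4-C9 would change before N3-C4 along the path has the numbers leaning its way: they put C4-C9 ahead, though not by enough on every measure for a firm call.

B: And the number of stages?

A: The forecast that the path would run in two stages does not hold: the path has a single stage.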